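Two bonds to make in `CC/[CH:2]=[CH:1]/[CH:8]=[CH:4]/CCC[CH:3]=[CH2:7]>>CC[C@H:2]1[CH2:7][C@@H:3]2CCC[C@H:4]2[CH:8]=[CH:1]1`: C4-C3 and C2-C7. No bond breaks as drawn. C1-C2, C4-C8 and C3-C7 each drop to a single bond, and C8-C1 rises to a double bond.

The step drawn here, read from left to right, is an intramolecular Diels-Alder reaction.

Reading the reactant atom by atom, for later me: the chain carries a conjugated pair of double bonds, C1-C2 and C4-C8, with C8-C1 the single bond joining them. An ethyl group sits on C2. Three methylene carbons link C4 to C3, and C3 is double-bonded to the terminal methylene carbon C7. Now counting round the product: C2, C7, C3, C4, C8 and C1 make a six-membered ring, while C3, C4 and the three methylene carbons make a five-membered ring, so the two rings share C4-C3. C8-C1 is the one double bond in the product, and the ethyl group stays on C2.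

The saddle point and the minima on both sides were optimised at B3LYP-D3(BJ)/def2-SVP. Every other level here is a single point on those geometries. The ring fusion at the saddle point is trans.

Open questions: how high is the barrier of this one saddle point, how far does that number differ from level to level, and what becomes of the reaction energy at each level?

Convention for these notes: energies are given in electronic energy at B3LYP-D3(BJ)/def2-SVP in the gas phase and a barrier is counted from the reactant at its lowest located minimum, unless something else is named.

Shifts come ahead of the barriers, beginning with a change of basis set. Going from B3LYP-D3(BJ)/def2-SVP to B3LYP-D3(BJ)/6-31G(d)//B3LYP-D3(BJ)/def2-SVP, in electronic energy in the gas phase, moves the barrier, counted from the reactant at its lowest located minimum, by 0.1 kcal/mol: the two values count as about the same. The next basis set gives a different picture in the calculation: going from B3LYP-D3(BJ)/def2-SVP to B3LYP-D3(BJ)/def2-TZVP//B3LYP-D3(BJ)/def2-SVP, in electronic energy in the gas phase, raises the barrier, counted from the reactant at its lowest located minimum, by 2.9 kcal/mol. A change of functional at the same basis set remains. Going from B3LYP-D3(BJ)/def2-SVP to PBE0-D3(BJ)/def2-SVP//B3LYP-D3(BJ)/def2-SVP, in electronic energy in the gas phase, lowers the barrier, counted from the reactant at its lowest located minimum, by 2.5 kcal/mol.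

Now for the barriers themselves, level by level: with the saddle point and the minima on both sides kept as optimised at B3LYP-D3(BJ)/def2-SVP, the barrier in electronic energy above the reactant at its lowest located minimum in the gas phase comes to 24.1 kcal/mol at B3LYP-D3(BJ)/def2-SVP, 24.0 kcal/mol at B3LYP-D3(BJ)/6-31G(d), 27.0 kcal/mol at B3LYP-D3(BJ)/def2-TZVP and 21.6 kcal/mol at PBE0-D3(BJ)/def2-SVP.

What about the two ends of the step? The calculation gives a -29.3 kcal/mol reaction energy in electronic energy between the reactant and the product, each at its lowest located minimum at B3LYP-D3(BJ)/def2-SVP in the gas phase. Next comes a -29.3 kcal/mol reaction energy in electronic energy between the reactant and the product, each at its lowest located minimum at B3LYP-D3(BJ)/6-31G(d)//B3LYP-D3(BJ)/def2-SVP in the gas phase. The third level brings a -23.2 kcal/mol reaction energy in electronic energy between the reactant and the product, each at its lowest located minimum at B3LYP-D3(BJ)/def2-TZVP//B3LYP-D3(BJ)/def2-SVP in the gas phase. The fourth brings a -39.8 kcal/mol reaction energy in electronic energy between the reactant and the product, each at its lowest located minimum at PBE0-D3(BJ)/def2-SVP//B3LYP-D3(BJ)/def2-SVP in the gas phase. Outside that comparison, ωB97M-V/def2-TZVP, which benchmarks usually find more accurate, gives this step a barrier of 28.6 kcal/mol and a reaction energy of -33.2 kcal/mol on the same geometries.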